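`C[Si](C)(C)O[C:9](=[CH2:5])[CH2:6][S@@:2](C)=[O:4]`

C5-O4 has to form and C6-S2 has to break in this step: `C[Si](C)(C)O[C:9](=[CH2:5])[CH2:6][S@@:2](C)=[O:4]>>C[Si](C)(C)O[C:9]([CH2:5][O:4][S:2]C)=[CH2:6]`.

The step drawn here, read from left to right, is a [2,3]-sigmatropic rearrangement of an allylic sulfoxide or selenoxide (the Mislow-Evans type).

What does the reactant hold at its carbon end? Three carbons make up an open chain. C5 is a terminal methylene carbon with two hydrogens, and it is joined to C9 by the double bond of the drawing. C9 is the middle carbon of the chain and bears no hydrogen. Its third partner is the oxygen of a trimethylsilyloxy group, so the reactant is a silyl enol ether. C6 is a methylene carbon with two hydrogens, and it stands between C9 and S2.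

What sits at the sulfur? S2 has three partners as drawn: C6, a methyl group and O4, the last by a double bond. S2 is also drawn as a stereocentre. Neutral as drawn, the molecule holds no ring.

How are the two reacting ends related? Read along the reactant, the atoms O4, S2, C6, C9 and C5 form one open chain, so C5-O4 joins the two ends of that chain. C6-S2 lies inside it and is the one link between S2 and the carbons.

What is new in the product? C5-O4 is the new bond, and C9-C6 rises to a double bond while C5-C9 and S2-O4 each drop to a single bond. C5 now bears O4, and C6 is now the terminal methylene carbon. S2 now bears only O4 and its methyl group, which makes the product a sulfenate ester. C9 still carries the trimethylsilyloxy group.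

Counted from the reactant at its lowest located minimum; in this class one molecule passes through the saddle point; all at B3LYP-D3(BJ)/def2-SVP in the gas phase, the geometries and harmonic frequencies too. Added here is the change in zero-point energy, the energy that a molecule's vibrations keep even at absolute zero. In electronic energy 18.6 kcal/mol, with zero-point energy 17.5 kcal/mol: this reaction's correction comes to -1.1 kcal/mol.

114 reactions counted for the class: a median correction of -0.7 kcal/mol, four in five between -1.0 kcal/mol and -0.5 kcal/mol. Taking 0.7 kcal/mol off the electronic barrier of each of these reactions gave the one with zero-point energy to within 0.3 kcal/mol in at least four cases in five: the margin to keep. For this reaction the median correction gives 17.9 kcal/mol, the computed barrier 17.5 kcal/mol: a gap of 0.4 kcal/mol, outside the margin. With the geometries unchanged, a better level, ωB97M-V/def2-TZVP, gives this step an electronic barrier of 31.9 kcal/mol.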